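`COC(=O)CC[C@@:9]1([O:7]C)[N:4]=[N:6]1`

Note to self: read the structures slowly. The reacting carbon, C9, sits in a ring and has two groups on it outside that ring: a methoxy group, attached through O7, and a chain of two methylene units that ends in a methyl ester. Its other two bonds go to N4 and N6. Those two nitrogens are joined to each other by a double bond, and this closes a three-membered ring of one carbon and two nitrogens. Neither nitrogen carries a hydrogen or a substituent, and no atom in the drawing has a formal charge. The reaction as drawn: `COC(=O)CC[C@@:9]1([O:7]C)[N:4]=[N:6]1>>COC(=O)CC[C:9][O:7]C.[N:4]#[N:6]`. As drawn, from left to right, this step is a loss of dinitrogen from a diazirine to a carbene.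

One molecule goes in and two come out. C9-N4 breaks and C9-N6 breaks, and the drawing shows no bond that forms between atoms previously unconnected. N4 and N6 stay bonded to each other, and N4-N6 rises to a triple bond. That pair is now a separate molecule of dinitrogen with nothing else attached. The three-membered ring is gone, and neither product contains a ring. On the organic side, the new feature is at C9: it started with four bonds and now bears two, one to O7 and one to the neighbouring methylene, with no hydrogen on it. The methoxy group and the ester end are drawn the same on both sides of the arrow, and the two methylene units still separate the ester carbonyl carbon from C9.

The geometries come from B3LYP-D3(BJ)/def2-SVP; the barriers, electronic energies in the gas phase, count from the reactant at its lowest located minimum. At B3LYP/def2-SVP this step's barrier is 26.1 kcal/mol, at B3LYP-D3(BJ)/def2-SVP 26.7 kcal/mol: a move by +0.6 kcal/mol. The class's own record, 56 steps computed alike: a median move of -0.2 kcal/mol, eight of ten from -0.9 kcal/mol to +0.7 kcal/mol: this step lies inside that span. A small median move, -0.2 kcal/mol: what counts on a next step of this class computed alike is the allowance, 0.9 kcal/mol around the barrier at B3LYP/def2-SVP with the median added: it held in eight of ten or more of these steps. This step's own sum, 25.9 kcal/mol, misses its barrier at B3LYP-D3(BJ)/def2-SVP by 0.8 kcal/mol: within the allowance; with nothing added the two barriers lie 0.6 kcal/mol apart; this step is itself among the 56 steps counted.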